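What is "the barrier" of the step `c1coc(/[CH:4]=[CH:3]/COC/[CH:5]=[CH:8]/[CH:2]=[CH2:7])n1>>c1coc([C@@H:4]2[CH2:7][CH:2]=[CH:8][C@@H:5]3COC[C@H:3]32)n1`, and which numbers can stand under that name?

Two bonds have to be made: C7-C4 forms and C5-C3 forms. Nothing has to break outright. C7-C2 drops to a single bond, C8-C5 drops to a single bond and C4-C3 drops to a single bond, while C2-C8 rises to a double bond. The diene runs through C7, C2, C8 and C5. The alkene is C4-C3, and C4 carries the oxazole ring. C5 and C3 are linked through a chain of a methylene, the oxygen and a second methylene. The product as drawn holds a six-membered carbon ring fused to a five-membered ring that contains the oxygen. The step drawn here, read from left to right, is an intramolecular Diels-Alder reaction. The transition state has a trans ring fusion.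

How high does the saddle point stand above the reactant? How does that height change with the kind of energy? And how does it change with the level of theory on the same geometries?

Unless the sentence names something else, read every energy as electronic energy at ωB97M-V/def2-TZVP on geometries from B3LYP-D3(BJ)/def2-SVP in the gas phase and every barrier as measured from the reactant at its lowest located minimum. On that convention, the step carries a barrier that comes to 25.9 kcal/mol in electronic energy above the reactant at its lowest located minimum at ωB97M-V/def2-TZVP//B3LYP-D3(BJ)/def2-SVP in the gas phase.

Now the kinds of energy, one at a time. Zero-point energy is the vibrational energy that a molecule retains in its lowest vibrational state. With that term included, the step carries a barrier that comes to 26.6 kcal/mol in electronic energy with zero-point energy above the reactant at its lowest located minimum at ωB97M-V/def2-TZVP//B3LYP-D3(BJ)/def2-SVP in the gas phase. Enthalpy is the next kind, with a barrier that comes to 25.4 kcal/mol in enthalpy above the reactant at its lowest located minimum at ωB97M-V/def2-TZVP//B3LYP-D3(BJ)/def2-SVP in the gas phase. Free energy comes after it, and the harmonic treatment brings a barrier that comes to 29.3 kcal/mol in free energy (harmonic, 1 atm) above the reactant at its lowest located minimum at ωB97M-V/def2-TZVP//B3LYP-D3(BJ)/def2-SVP in the gas phase. Treating the low modes after Grimme brings a barrier that comes to 28.5 kcal/mol in free energy (low modes after Grimme, 1 atm) above the reactant at its lowest located minimum at ωB97M-V/def2-TZVP//B3LYP-D3(BJ)/def2-SVP in the gas phase.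

The standard state is the last item on this ladder. In the harmonic treatment, the step has a barrier that comes to 29.3 kcal/mol in free energy (harmonic, 1 M) above the reactant at its lowest located minimum at ωB97M-V/def2-TZVP//B3LYP-D3(BJ)/def2-SVP in the gas phase. With the low modes treated after Grimme, it has a barrier that comes to 28.5 kcal/mol in free energy (low modes after Grimme, 1 M) above the reactant at its lowest located minimum at ωB97M-V/def2-TZVP//B3LYP-D3(BJ)/def2-SVP in the gas phase.

Next the geometries stay fixed and only the method of the energy evaluation changes. Level after level on the same structures (the saddle point and the minima on both sides, from B3LYP-D3(BJ)/def2-SVP), the barrier in electronic energy above the reactant at its lowest located minimum in the gas phase reads 22.4 kcal/mol at B3LYP-D3(BJ)/def2-SVP, 28.6 kcal/mol at B3LYP/6-31G(d), 20.5 kcal/mol at PBE0-D3(BJ)/def2-TZVP, 27.0 kcal/mol at ωB97X-D/def2-TZVP and 25.9 kcal/mol at ωB97M-V/def2-TZVP. Three comparisons start from the level that produced the geometries. In the first, in electronic energy in the gas phase, the change from B3LYP-D3(BJ)/def2-SVP to B3LYP/6-31G(d)//B3LYP-D3(BJ)/def2-SVP raises the barrier, counted from the reactant at its lowest located minimum, by 6.2 kcal/mol. In the second, in electronic energy in the gas phase, the change from B3LYP-D3(BJ)/def2-SVP to PBE0-D3(BJ)/def2-TZVP//B3LYP-D3(BJ)/def2-SVP lowers the barrier, counted from the reactant at its lowest located minimum, by 1.9 kcal/mol. In the third, in electronic energy in the gas phase, the change from B3LYP-D3(BJ)/def2-SVP to ωB97X-D/def2-TZVP//B3LYP-D3(BJ)/def2-SVP raises the barrier, counted from the reactant at its lowest located minimum, by 4.6 kcal/mol.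

Where does the step lead? The step shows a -32.2 kcal/mol reaction energy in electronic energy between the minima at the two ends of the path at B3LYP-D3(BJ)/def2-SVP in the gas phase. The path closes with a -38.2 kcal/mol reaction energy in electronic energy between the minima at the two ends of the path at ωB97M-V/def2-TZVP//B3LYP-D3(BJ)/def2-SVP in the gas phase.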